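`C[CH:9](N)[NH:6][C:2](C)(C)[CH2:3]C`

C9 carries a methyl group, an amino group and H9, and its neighbour N6 carries one hydrogen and joins C9 to C2, which carries two methyl groups and the ethyl group whose methylene carbon is C3: `C[CH:9](N)[NH:6][C:2](C)(C)[CH2:3]C>>C/[C:9](N)=[NH+:6]\[C-:2](C)C.C[CH3:3]`.

Sorted by what happens to the bonds, this step stands with steps that start from one molecule, from two public data sets, recomputed at one level, in which likewise a carbon-hydrogen bond forms, a carbon-carbon bond breaks, a carbon-hydrogen bond breaks and a carbon-nitrogen single bond becomes a double bond. The class takes in which changing bonds share an atom and leaves out all else in a structure; in size the members go up to 10 non-hydrogen atoms.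

The reactant `C[CH2:3][C:2](C)(C)[NH:6][CH:9](C)N` is a single open-chain molecule with two nitrogens on the same carbon, C9, and with no hydrogen on C2. In this step C9-H9 breaks and C3-H9 forms, so H9 ends up on C3. C2-C3 breaks in the same step, which parts the ethyl group from C2. One molecule goes in and two come out. The small one is ethane, `C[CH3:3]`, in which C3 bears the former H9, two further hydrogens and a methyl group. The other is `C/[C:9](N)=[NH+:6]\[C-:2](C)C`, drawn as a neutral molecule with two formal charges: a double bond joins C9 to N6, N6 bears a positive charge and one hydrogen, and C2 bears a negative charge and two methyl groups. C9 now bears no hydrogen.

B3LYP-D3(BJ)/def2-SVP, gas phase, for energies, geometries and harmonic frequencies alike; in this class one molecule passes through the saddle point, and both barriers count from the minimum at the reactant end of the path. Zero-point energy is what a molecule's vibrations keep at absolute zero; a barrier takes in its change from starting point to saddle point. -6.2 kcal/mol: that is the correction of this step, whose barrier is 75.9 kcal/mol in electronic energy and 69.7 kcal/mol with zero-point energy. In the 69 steps counted for this class the median correction is -5.8 kcal/mol, four in five from -6.5 kcal/mol to -4.4 kcal/mol; this step's correction lies inside that range. On a further step of the class take 5.8 kcal/mol off the electronic barrier and keep a margin of 1.4 kcal/mol: that held in at least four of five counted steps. What the median correction gives here, 70.1 kcal/mol, misses the computed 69.7 kcal/mol by 0.4 kcal/mol: inside the margin. This step's electronic barrier is better taken from ωB97M-V/def2-TZVP, which on the same geometries gives 85.1 kcal/mol.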